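`C[N+:9]([B-:4](F)(F)[CH2:8][C:3](c1cccc(C#N)c1)=[CH2:7])=[CH2:2]>>C[N:9]([B:4](F)F)[CH2:2][CH2:7][C:3](c1cccc(C#N)c1)=[CH2:8]`

`C[N+:9]([B-:4](F)(F)[CH2:8][C:3](c1c(F)c(F)c(F)c(F)c1F)=[CH2:7])=[CH2:2]>>C[N:9]([B:4](F)F)[CH2:2][CH2:7][C:3](c1c(F)c(F)c(F)c(F)c1F)=[CH2:8]`

The two reactions drawn here belong to one class: read from left to right, each is a transfer of the allyl group from boron to the imine carbon within the adduct of an allylborane with an imine, over a ring of six, giving an aminoborane.

The 3-cyanophenyl member and the pentafluorophenyl member share one core. N9 carries a methyl group, a double bond to the methylene C2 and a single bond to B4, with a formal plus on N9 and a formal minus on B4. B4 holds two fluorines and the methylene C8. C8 is joined to C3, and C3 has a double bond to the terminal methylene C7. The atoms C2, N9, B4, C8, C3 and C7 make up the ring of six.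

The bond changes are identical in the two drawings. C7-C2 forms and C8-B4 breaks. C3-C8 rises to a double bond. C7-C3 drops to a single bond, and so does N9-C2.

The one thing varied is the aryl group on C3. In the 3-cyanophenyl member it is a benzene ring with a cyano group meta to the carbon attached to C3. In the pentafluorophenyl member, each of the five other ring carbons carries a fluorine. Note the position: C3 is in neither the new bond nor the broken one, but it is bonded directly to C7 and to C8, the atoms at those bonds.

Each product is a neutral aminoborane. N9 carries the methyl group, B4 with its two fluorines, and a chain running through C2 and C7 to C3. C3 now bears the aryl group and the terminal methylene C8.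

For either member a barrier is the height above the reactant at its lowest located minimum; the kind of energy and the level stay the same throughout: electronic energy, at B3LYP-D3(BJ)/def2-SVP; no structure is optimised anew in the solvent model: the geometries are the gas-phase ones; a gap is called only where it is larger than 1.0 kcal/mol. Each member's transition state is a boat; the chair paths are not compared here.

In the gas phase one finds a barrier of 13.6 kcal/mol for the 3-cyanophenyl member and of 15.4 kcal/mol for the pentafluorophenyl member; between the two lies a gap of 1.8 kcal/mol, the 3-cyanophenyl member being the lower.

The 3-cyanophenyl member's barrier stands at 14.8 kcal/mol and the pentafluorophenyl member's at 17.0 kcal/mol in a conductor-like polarizable continuum model of toluene: the 3-cyanophenyl member has the lower barrier, by 2.2 kcal/mol.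

With the change of medium the 3-cyanophenyl member's barrier moves by +1.2 kcal/mol and the pentafluorophenyl member's by +1.6 kcal/mol; the gap, the pentafluorophenyl member's barrier less the 3-cyanophenyl member's, goes from +1.8 kcal/mol to +2.2 kcal/mol: a move of 0.4 kcal/mol.

Over 101 counted pairs, made of 97 reactions of this class, a barrier's move has a median size of 1.2 kcal/mol, a gap's move one of 0.3 kcal/mol, and eight of ten gaps move by no more than 0.6 kcal/mol; among the 71 pairs with a called gap in the gas phase the order is the same in the conductor-like model of toluene for 66, the other way round for none and too close to call for 5; this pair is one of those counted.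

When a further pair of the class is taken up, the estimate of the gap in the conductor-like model of toluene is the gap in the gas phase, to within 0.6 kcal/mol in eight cases of ten; a barrier by itself moves by 1.2 kcal/mol in the median, at least twice as far as a gap (0.3 kcal/mol); these numbers leave aside how near the continuum model comes to the truth.

This pair's gap moves by 0.4 kcal/mol, within the allowance of 0.6 kcal/mol; the order of the two holds, with the 3-cyanophenyl member the lower in the gas phase as in the conductor-like model of toluene.

How often such an estimate holds was counted on some computed cases of the class; for further cases it may hold less often.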